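`C[C:9](=[CH2:3])[CH2:8][O:2][S@@:4](=O)c1ccccc1F`

At the saddle point the bonds change within a ring of five atoms, S4, O2, C8, C9 and C3, in the step `C[C:9](=[CH2:3])[CH2:8][O:2][S@@:4](=O)c1ccccc1F>>C[C:9]([CH2:3][S:4](=O)(c1ccccc1F)=[O:2])=[CH2:8]`. The step drawn here, read from left to right, is a [2,3] rearrangement of an allyl sulfinate to an allyl sulfone. In the reactant, S4 carries the fluorinated aryl ring, an unlabelled oxygen and O2. O2 is joined to the methylene carbon C8, and C8 is joined to C9, which bears a methyl group and a double bond to the methylene end C3. In the product, S4 is bonded to C3 and carries two oxygens, and the double bond lies between C9 and C8. Reading the two drawings against each other, C3-S4 forms and C8-O2 breaks. C9-C8 rises to a double bond, C3-C9 drops to a single bond, and O2-S4 gains double-bond character.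

The saddle point and the minima on both sides were optimised at B3LYP-D3(BJ)/def2-SVP, and every other level here is a single point on those structures. How high is the barrier at each level? How far does the number differ from one level to another? Where does the product lie relative to the reactant at each level?

Here the level is B3LYP-D3(BJ)/def2-SVP in the gas phase, energies are told in electronic energy and a barrier is measured from the reactant at its lowest located minimum, save where something else is named. The step has a 37.7 kcal/mol barrier at B3LYP-D3(BJ)/def2-SVP in the gas phase, in electronic energy, above the reactant at its lowest located minimum. The first single point yields a 45.1 kcal/mol barrier at M06-2X/6-31G(d)//B3LYP-D3(BJ)/def2-SVP in the gas phase, in electronic energy, above the reactant at its lowest located minimum. With that functional kept and the basis set changed, the calculation gives a 44.4 kcal/mol barrier at M06-2X/6-311+G(d,p)//B3LYP-D3(BJ)/def2-SVP in the gas phase, in electronic energy, above the reactant at its lowest located minimum. The next level brings a 44.8 kcal/mol barrier at ωB97X-D/def2-SVP//B3LYP-D3(BJ)/def2-SVP in the gas phase, in electronic energy, above the reactant at its lowest located minimum. A related functional with a triple-zeta basis set returns a 38.9 kcal/mol barrier at ωB97M-V/def2-TZVP//B3LYP-D3(BJ)/def2-SVP in the gas phase, in electronic energy, above the reactant at its lowest located minimum. The last level assigns the step a 32.8 kcal/mol barrier at PBE0-D3(BJ)/def2-TZVP//B3LYP-D3(BJ)/def2-SVP in the gas phase, in electronic energy, above the reactant at its lowest located minimum.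

Now the reaction energies. The geometry's own level yields a reaction energy of 5.3 kcal/mol at B3LYP-D3(BJ)/def2-SVP in the gas phase, in electronic energy, between the reactant and the product, each at its lowest located minimum. The first of the single points has a reaction energy of 3.0 kcal/mol at M06-2X/6-31G(d)//B3LYP-D3(BJ)/def2-SVP in the gas phase, in electronic energy, between the reactant and the product, each at its lowest located minimum. Its companion with the other basis set has a reaction energy of 4.3 kcal/mol at M06-2X/6-311+G(d,p)//B3LYP-D3(BJ)/def2-SVP in the gas phase, in electronic energy, between the reactant and the product, each at its lowest located minimum. The third level brings a reaction energy of 3.9 kcal/mol at ωB97X-D/def2-SVP//B3LYP-D3(BJ)/def2-SVP in the gas phase, in electronic energy, between the reactant and the product, each at its lowest located minimum. The fourth brings a reaction energy of -8.2 kcal/mol at ωB97M-V/def2-TZVP//B3LYP-D3(BJ)/def2-SVP in the gas phase, in electronic energy, between the reactant and the product, each at its lowest located minimum. The fifth brings a reaction energy of -11.7 kcal/mol at PBE0-D3(BJ)/def2-TZVP//B3LYP-D3(BJ)/def2-SVP in the gas phase, in electronic energy, between the reactant and the product, each at its lowest located minimum.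

What separates each barrier from the one at the geometry's own level? Taking the levels in the same order, from B3LYP-D3(BJ)/def2-SVP to M06-2X/6-31G(d)//B3LYP-D3(BJ)/def2-SVP the barrier, counted from the reactant at its lowest located minimum, rises by 7.4 kcal/mol; both barriers are in electronic energy in the gas phase. For the companion basis set, from B3LYP-D3(BJ)/def2-SVP to M06-2X/6-311+G(d,p)//B3LYP-D3(BJ)/def2-SVP the barrier, counted from the reactant at its lowest located minimum, rises by 6.7 kcal/mol; both barriers are in electronic energy in the gas phase. At the third level, from B3LYP-D3(BJ)/def2-SVP to ωB97X-D/def2-SVP//B3LYP-D3(BJ)/def2-SVP the barrier, counted from the reactant at its lowest located minimum, rises by 7.1 kcal/mol; both barriers are in electronic energy in the gas phase. At the fourth, from B3LYP-D3(BJ)/def2-SVP to ωB97M-V/def2-TZVP//B3LYP-D3(BJ)/def2-SVP the barrier, counted from the reactant at its lowest located minimum, rises by 1.2 kcal/mol; both barriers are in electronic energy in the gas phase. At the fifth, from B3LYP-D3(BJ)/def2-SVP to PBE0-D3(BJ)/def2-TZVP//B3LYP-D3(BJ)/def2-SVP the barrier, counted from the reactant at its lowest located minimum, falls by 4.9 kcal/mol; both barriers are in electronic energy in the gas phase.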